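How high is the barrier for this step? I turn to the drawing. Here is the step: `[RhH2+:7]<-1<-2(<-[P:3](C)(CC[P:1]2(C)C)C)(<-[CH:5](=[CH2:6]1)CC(Oc1cccc2c1C(O[C@]2(CO)COC(=O)C)=O)=[O:4])<-[OH:2]C>>[RhH+:7]<-1(<-[OH:2]C)([C@H:5](CC(Oc2cccc3c2C(O[C@@]3(COC(=O)C)CO)=O)=[O:4])[CH3:6])<-[P:1](C)(CC[P:3]1(C)C)C` What happens here is a hydride shift from a cationic rhodium dihydride to the end carbon of a bound alkene. In the starting complex Rh7 bears bis(dimethylphosphino)ethane and methanol. Both geometries and energies come from OrbMol v2, a neural network potential. I see the alkene C5-C6 held side-on, with the ester arm on C5 and the carbonyl O4 in that arm. H2 sits on the methanol oxygen. The alkene starts lined up with the bond from Rh7 to H7, so no turn is in the barrier. C6-H7 forms, and Rh7-H7 and Rh7-C6 pass into an agostic contact. The complex bears a single positive charge in all, with no counterion. One arrangement of the ligands was computed. This is one step of the cycle, from a complex taken as already formed.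

The forecaster saw the drawing, the kind of step and a note on the starting form, and no number. It read an electrophilic cationic rhodium dihydride under a strongly donating diphosphine, with a weakly held methanol completing the sphere, and it judged that the aligned alkene needed little reorganisation. It reasoned that hydrogen's nondirectional orbital let it bridge to carbon with ease, and that the electron-rich phosphines made the hydride more mobile. It added that the secondary alkyl and the ester tail brought enough strain to keep the step from being barrierless. It counted the trade of a pi bond and a metal-hydrogen bond for a carbon-hydrogen bond and a metal-carbon bond as favourable, but it charged the unsaturated product some stability, partly repaid by an agostic contact or by O4 drifting toward the open site. It placed the saddle point early to central, with Rh7-H7 stretched only modestly, as rhodium kept contact with the moving hydrogen.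

OrbMol v2 aims to copy ωB97M-V/def2-TZVPD; a small network trained at that level on similar steps corrected its electronic energies. Now I read the energies. Gas-phase electronic energy is meant, counted from the starting form. I get a 3.2 kcal/mol barrier. One starting conformer underlies the barrier. The guess of 8.5 kcal/mol for the barrier proved 5.3 kcal/mol too high. The step ends 1.9 kcal/mol below its start. I also read 5.1 kcal/mol for the reverse step. On the end minus the start the forecaster gave -9.0 kcal/mol, which is 7.1 kcal/mol too low. The electronic energies include no zero-point energy, while a hydrogen moves in this step.

Now the geometry. Rh7-H7 moves from 1.58 Å through 1.62 Å at the transition state to 1.83 Å. The guess for Rh7-H7 in the transition state, 1.68 Å, ended up 0.06 Å too long. Rh7-C6 passes from 2.28 Å through 2.24 Å in the transition state to 2.31 Å. C6-H7 is 1.19 Å in the product form. At the end H7 and C6 are held by Rh7 in an agostic contact that is not drawn. No length is given for C6-H7 at the saddle point, where the method is less certain. At the transition state C5-C6 reads 1.42 Å; it is 1.37 Å in the reactant form and 1.50 Å in the product form. Rh7-C5 is 2.18 Å in the transition structure and 2.09 Å in the product form. Rh7-P3 is 2.39 Å in the reactant form, 2.35 Å at the transition state and 2.26 Å in the product form. At the transition state Rh7-P1 reads 2.29 Å; it is 2.24 Å in the reactant form and 2.34 Å in the product form. The distance H2···O4 stays at 1.7 Å throughout.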